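Look at what sits around the reacting atoms in `O=[S:8]1CCC1.N#Cc1ccc([C:1](=[O:9])[O:7][OH:3])cc1>>O=[S:8]1(=[O:3])CCC1.N#Cc1ccc([C:1]([OH:9])=[O:7])cc1`. S8 carries one oxygen and two ring methylene groups, and it belongs to a four-membered ring. In the other molecule, C1 is the carbon of the peracid group. It holds a doubly bound O9, a singly bound O7 and a benzene ring with a cyano group para to C1. O7 is joined to O3, and O3 carries H3.

Two bonds form, S8-O3 and H3-O9, and two break, O3-H3 and O3-O7. O3 moves onto S8, and H3 moves over to O9, which leaves a sulfone and a carboxylic acid. On the acid side, C1-O9 drops to a single bond and O7-C1 rises to a double bond. The four-membered ring and the cyano group stay as drawn.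

As drawn, from left to right, this step is an oxidation of a sulfoxide to a sulfone by a peracid. The barrier is computed for the neutral sulfoxide and the neutral peracid in the gas phase, so it gives no rate, and this step alone does not show how a sulfoxide compares with its sulfide.

How high is the pass between the two sides? How much does that height move when the same structures go through another method? What does a surrounding solvent do to it? And where does the step end up?

One saddle point carries several barrier numbers, all correct, each with its own conditions. Unless something else is named, barriers are counted from the separated molecules and given in electronic energy, in the gas phase, at ωB97M-V/def2-TZVP//B3LYP-D3(BJ)/def2-SVP. On that footing the calculation gives a 16.1 kcal/mol barrier in electronic energy above the separated molecules at ωB97M-V/def2-TZVP//B3LYP-D3(BJ)/def2-SVP in the gas phase.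

Now the method changes. Level after level on the same structures (the saddle point and the minima on both sides, from B3LYP-D3(BJ)/def2-SVP), the barrier in electronic energy above the separated molecules in the gas phase reads 4.3 kcal/mol at B3LYP-D3(BJ)/def2-SVP, 19.7 kcal/mol at M06-2X/def2-TZVP, 9.1 kcal/mol at PBE0-D3(BJ)/def2-TZVP, 14.2 kcal/mol at ωB97X-D/6-311+G(d,p) and 16.1 kcal/mol at ωB97M-V/def2-TZVP. The useful comparison is with the method behind the geometries, one swap at a time. With the first swap, from B3LYP-D3(BJ)/def2-SVP to M06-2X/def2-TZVP//B3LYP-D3(BJ)/def2-SVP the barrier, counted from the separated molecules, rises by 15.4 kcal/mol; both barriers are in electronic energy in the gas phase. With the second, from B3LYP-D3(BJ)/def2-SVP to PBE0-D3(BJ)/def2-TZVP//B3LYP-D3(BJ)/def2-SVP the barrier, counted from the separated molecules, rises by 4.8 kcal/mol; both barriers are in electronic energy in the gas phase. With the third, from B3LYP-D3(BJ)/def2-SVP to ωB97X-D/6-311+G(d,p)//B3LYP-D3(BJ)/def2-SVP the barrier, counted from the separated molecules, rises by 9.9 kcal/mol; both barriers are in electronic energy in the gas phase.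

Last comes the solvent, in four versions. Two of them share one solvent, and in the first the barrier, counted from the separated molecules, rises by 1.1 kcal/mol on the way from the gas phase into a conductor-like polarizable continuum model of acetonitrile, at B3LYP-D3(BJ)/def2-SVP, in electronic energy. In the second, the barrier, counted from the separated molecules, rises by 1.8 kcal/mol on the way from the gas phase into the SMD (solvation model based on density) continuum model of acetonitrile, at B3LYP-D3(BJ)/def2-SVP, in electronic energy. The other two use a different solvent. With the third version, the barrier, counted from the separated molecules, moves by 0.5 kcal/mol on the way from the gas phase into a conductor-like polarizable continuum model of toluene, at B3LYP-D3(BJ)/def2-SVP, in electronic energy: the two values count as about the same. With the fourth, the barrier, counted from the separated molecules, rises by 1.3 kcal/mol on the way from the gas phase into the SMD (solvation model based on density) continuum model of toluene, at B3LYP-D3(BJ)/def2-SVP, in electronic energy.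

That leaves the question of where the step leads. The step shows a reaction energy of -63.9 kcal/mol in electronic energy between the minima at the two ends of the path at B3LYP-D3(BJ)/def2-SVP in the gas phase. The calculation also gives a reaction energy of -79.4 kcal/mol in electronic energy between the minima at the two ends of the path at ωB97M-V/def2-TZVP//B3LYP-D3(BJ)/def2-SVP in the gas phase.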